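On the left of the reaction, a silyl group sits on a methylene carbon, and that carbon is joined to a carbon-carbon double bond that carries an aromatic ring at its other end: `Fc1cc(F)cc(/[CH:6]=[CH:1]\[CH2:3][SiH3:8])c1>>Fc1cc(F)cc([C@@H:6]([CH:1]=[CH2:3])[SiH3:8])c1`. The step drawn here, read from left to right, is a 1,3-silyl shift of an allylsilane.

The silicon atom, Si8, bears three hydrogens and has a single bond to one carbon, C3. C3 is the methylene carbon, with two hydrogens, and a single bond joins it to C1. C1 carries one hydrogen and is doubly bonded to C6, which carries one hydrogen and the aromatic ring. That ring is a benzene ring with two fluorine atoms, each meta to the ring carbon attached to C6, and neither fluorine stands on a reacting atom. The double bond between C1 and C6 is drawn cis: the aromatic ring on C6 and the silylmethyl arm on C1 lie on the same side of it. The reactant has no stereocentre as drawn.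

Four atoms carry the bond changes: Si8, C3, C1 and C6. Si8-C3 breaks and Si8-C6 forms, and the silicon atom keeps its three hydrogens. C3-C1 rises to a double bond and C1-C6 drops to a single bond. Every hydrogen stays on the atom that bore it in the reactant, and the aromatic ring keeps its bonds. New in the product is a terminal vinyl group, made up of C1 and C3, and a stereocentre at C6, which now bears hydrogen, the aromatic ring, the silyl group and that vinyl group, drawn as a single configuration.

On geometries from B3LYP-D3(BJ)/def2-SVP throughout: electronic energies in the gas phase, with barriers from the reactant at its lowest located minimum. This step's barrier reads 48.0 kcal/mol at B3LYP-D3(BJ)/def2-SVP and 47.9 kcal/mol at ωB97M-V/def2-TZVP, a move by -0.1 kcal/mol. In its class, 138 steps computed alike, the same change comes to -1.5 kcal/mol in the median and to between -2.7 kcal/mol and 0.0 kcal/mol in eight of ten: this step lies inside that span. A next step of this class computed alike: its barrier at B3LYP-D3(BJ)/def2-SVP plus the class's median, give or take 1.5 kcal/mol, is what to expect at ωB97M-V/def2-TZVP: it held in eight of ten or more of these steps. On this step itself 48.0 kcal/mol with the median added gives 46.5 kcal/mol, 1.4 kcal/mol from the 47.9 kcal/mol at ωB97M-V/def2-TZVP: within that allowance; without the median added the miss is 0.1 kcal/mol; this step is itself among the 138 steps counted.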